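`CC[N:2]=[N+:4]=[N-:8].CC[C:9](C)=[CH2:6]`

Five atoms carry the whole change: N2, N4 and N8 of the azide `CCN=[N+]=[N-]`, and C6 and C9 of the alkene `C=C(C)CC`. At the saddle point these reacting atoms form a ring of five. With labels the step reads `CC[N:2]=[N+:4]=[N-:8].CC[C:9](C)=[CH2:6]>>CC[N:2]1[N:4]=[N:8][C@@:9](C)(CC)[CH2:6]1`.

What must happen to the bonds? N2 holds the ethyl group of the azide, and N8 is the terminal nitrogen with the formal negative charge. C6 is the methylene end of the alkene, while C9 holds a methyl and an ethyl group. N2-C6 forms and N8-C9 forms. C6-C9 drops to a single bond, and N2-N4 drops to a single bond. N4 gives up its formal positive charge, and the product is `CCN1C[C@](C)(CC)N=N1`.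

Where do the structures come from? The saddle point and the minima on both sides were optimised at B3LYP-D3(BJ)/def2-SVP in the gas phase. Every other level named below is a single point on those structures.

How high is the saddle point above the two molecules, and how does that number depend on the level chosen? A convention is needed here: what follows is electronic energy at B3LYP-D3(BJ)/def2-SVP in the gas phase wherever nothing else is named, with each barrier counted from the separated molecules.

What does the geometry's own level give? For the approach of azide and alkene the calculation finds a barrier in electronic energy above the separated molecules at B3LYP-D3(BJ)/def2-SVP in the gas phase that comes to 15.3 kcal/mol.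

What comes out with the other basis set? The single points yield a barrier in electronic energy above the separated molecules at B3LYP-D3(BJ)/def2-TZVP//B3LYP-D3(BJ)/def2-SVP in the gas phase that comes to 19.4 kcal/mol.

And with the third level? Here the result is a barrier in electronic energy above the separated molecules at PBE0-D3(BJ)/def2-SVP//B3LYP-D3(BJ)/def2-SVP in the gas phase that comes to 15.3 kcal/mol.

What of the energy of the step as a whole? At the geometry's own level the ring closure has a reaction energy in electronic energy between the separate, relaxed molecules of the two sides at B3LYP-D3(BJ)/def2-SVP in the gas phase that comes to -29.2 kcal/mol. The second level gives a reaction energy in electronic energy between the separate, relaxed molecules of the two sides at B3LYP-D3(BJ)/def2-TZVP//B3LYP-D3(BJ)/def2-SVP in the gas phase that comes to -22.1 kcal/mol. The third gives a reaction energy in electronic energy between the separate, relaxed molecules of the two sides at PBE0-D3(BJ)/def2-SVP//B3LYP-D3(BJ)/def2-SVP in the gas phase that comes to -36.8 kcal/mol.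

How do the barriers stand against that of the geometry's own level? For the second level, in electronic energy in the gas phase, the change from B3LYP-D3(BJ)/def2-SVP to B3LYP-D3(BJ)/def2-TZVP//B3LYP-D3(BJ)/def2-SVP raises the barrier, counted from the separated molecules, by 4.1 kcal/mol. For the third level, in electronic energy in the gas phase, the change from B3LYP-D3(BJ)/def2-SVP to PBE0-D3(BJ)/def2-SVP//B3LYP-D3(BJ)/def2-SVP moves the barrier, counted from the separated molecules, by 0.0 kcal/mol, which counts as about the same. Outside that comparison, ωB97M-V/def2-TZVP, which benchmarks usually find more accurate, gives this step a barrier of 21.5 kcal/mol and a reaction energy of -32.0 kcal/mol on the same geometries.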